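The ring of `[O:3]=[c:5]1cnc(C(F)(F)F)c[nH:1]1` has six atoms, two of them nitrogen. N1 carries H1 and is bonded directly to C5, and C5 is drawn with a double bond to the exocyclic oxygen O3. A trifluoromethyl group stands on the ring carbon next but one to N1, and neither N1 nor C5 carries it. The step as drawn is `FC(F)(F)c1c[nH:1][c:5](=[O:3])cn1.[OH2:8]>>FC(F)(F)c1c[n:1][c:5]([OH:3])cn1.[OH2:8]`. The step drawn here, read from left to right, is a tautomerisation by a 1,3-proton shift over one relay molecule. Partner A is `[O:3]=[c:5]1cnc(C(F)(F)F)c[nH:1]1`, which bears N1, H1, O3 and C5, and partner B is `[OH2:8]`, which bears H8 and O8.

Reading the two sides against each other, H1 leaves N1 and ends on O8, and H8 leaves O8 and ends on O3. Two bonds form, H1-O8 and O3-H8, and two break, H1-N1 and O8-H8. On the drawing, C5-O3 drops to a single bond. By bond order is meant the Wiberg bond order in the IAO basis, by charge the IAO charge.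

Several questions are open at this point. Does O8 take up H1 while it still holds H8, or does H8 reach O3 while H1 remains on N1? Does any intermediate lie between the two sides? How far has each bond come at the transition state, and which partner gives up electrons there?

Along the reaction coordinate, the path has a single stage. Along the path H1-O8 and H1-N1 change together, and along the path O3-H8 and O8-H8 change together. The optimised structure has H1-O8 at 1.12 Å and O3-H8 at 1.41 Å and H1-N1 at 1.44 Å and O8-H8 at 1.09 Å at the transition state. The two bonds that break start from H1-N1 measuring 1.03 Å at the reactant end of the path and O8-H8 measuring 0.98 Å, and the two that form end at H1-O8 measuring 0.98 Å at the product end of the path and O3-H8 measuring 1.00 Å.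

How far has each proton travelled in terms of bonding? For the proton from the ring, H1-O8 has made 63% of its change in bond order at the transition state, and H1-N1 has made 62% of its change in bond order. For the proton from partner B, O3-H8 has made 34% of its change in bond order, and O8-H8 has made 34% of its change in bond order. On average the four forming and breaking bonds stand at 48% of their change in bond order, and the transition state is central.

Now the electrons. Partner B has given up 0.17 e of charge at the transition state, and partner A has taken up 0.17 e of charge at the transition state. On the relay oxygen the calculation has O8 with a charge of -0.74 e at the reactant end of the path and O8 with a charge of -0.59 e at the transition state.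

How high is the barrier, and what does it cost to bend each partner into shape? Energies are given in electronic energy at B3LYP-D3(BJ)/ma-def2-SVP (with p functions on hydrogen) in a conductor-like polarizable continuum model of water, unless something else is named, and a barrier is counted from the separated molecules; the geometries were optimised in that medium too. In the calculation, the 45.8 kcal/mol of electronic energy to distort partner A, the 7.3 kcal/mol of electronic energy to distort partner B and the electronic interaction energy of -44.0 kcal/mol between them add up to the barrier of 9.1 kcal/mol in electronic energy above the separated molecules at B3LYP-D3(BJ)/ma-def2-SVP (with p functions on hydrogen) in a conductor-like polarizable continuum model of water. Where does the step end? Its two sides are separated by a reaction energy of 6.3 kcal/mol between the separate, relaxed molecules of the two sides, in electronic energy at B3LYP-D3(BJ)/ma-def2-SVP (with p functions on hydrogen) in a conductor-like polarizable continuum model of water.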